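A: Begin with what the forecaster could see. It had the two drawn structures, the list of bonds that change, the method and the medium. It had no energy, no length and no geometry from the calculation.

B: And the structures themselves?

A: The reactant is `O=c1o[cH:5][c:6]([NH2:2])[nH:8]1`, a ring of five atoms with an amino group on C6 and a hydrogen on N8. The product is `O=C1O[C@@H:5]([NH2:2])[C-:6]=[NH+:8]1`. The amino nitrogen N2 moves over to the neighbouring carbon: N2-C5 forms and N2-C6 breaks. As drawn, C6 ends with a negative formal charge and N8 with a positive one.

B: What did the forecaster make of that product?

A: The forecaster reasoned that a product with separated charges would be costly in the gas phase. It expected the ring to give up its cyclic stabilisation, and it thought that the neighbouring oxygen and carbonyl group would offer the carbanion only weak relief. The product should therefore lie high above the reactant.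

B: And the saddle point?

A: The forecaster pictured a bridged arrangement, with N2 partly bound to both carbons in a ring of three atoms. The forecaster argued that a high-lying product should bring a late transition state. It expected the forming bond to be already the shorter of the two there. For the barrier, the forecaster judged that such a shift would be among the costly rearrangements.

B: Then the geometry. Where does N2 stand at the saddle point?

A: The calculation gives 1.80 Å for N2-C5 and 1.53 Å for N2-C6 at the transition state. For reference, the path starts with N2-C6 at 1.40 Å at the reactant end of the path, and it finishes with N2-C5 at 1.41 Å at the product end of the path.

B: How do the bond orders look?

A: A word on definitions: the bond orders are of Wiberg's kind, in the IAO basis and the charges are IAO charges, at B3LYP-D3(BJ)/def2-SVP. The calculation finds N2-C5 with a bond order of 0.52 at the transition state and N2-C6 with a bond order of 0.88. As a mean, on average the two forming and breaking bonds stand at 33% of their change in bond order.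

B: Which motion carries the system over the top?

A: The saddle point has a single imaginary frequency of 550i cm-1, and N2-C5 makes up 91% of the stretching of the two forming and breaking bonds in the imaginary mode. On the course of the path, along the path the bonds change in one stage.

B: Do the charges move?

A: The calculation puts a charge of 0.13 e on C6 at the reactant end of the path and a charge of -0.23 e on C6 at the transition state.

B: Now the energies. What is the convention?

A: Here energies are given in electronic energy at ωB97M-V/def2-TZVP//B3LYP-D3(BJ)/def2-SVP in the gas phase, unless something else is named, and a barrier is counted from the minimum at the reactant end of the path. The calculation gives a barrier of 65.1 kcal/mol in electronic energy above the minimum at the reactant end of the path at ωB97M-V/def2-TZVP//B3LYP-D3(BJ)/def2-SVP in the gas phase. The product end comes with a reaction energy of 30.6 kcal/mol in electronic energy between the minima at the two ends of the path at ωB97M-V/def2-TZVP//B3LYP-D3(BJ)/def2-SVP in the gas phase.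

B: Take the guesses one by one, the height of the barrier to begin with.

A: On the height, the blind forecast of 62.0 kcal/mol for the barrier in electronic energy above the minimum at the reactant end of the path at ωB97M-V/def2-TZVP//B3LYP-D3(BJ)/def2-SVP in the gas phase came out 3.1 kcal/mol too low.

B: The position of the saddle point?

A: On that, the blind forecast that the transition state would be late does not hold: the transition state is early.

B: And the two lengths?

A: For the forming bond, the blind forecast of 1.70 Å for N2-C5 at the transition state came out 0.10 Å too short, which counts as a hit. For the breaking bond, the forecast of 1.85 Å for N2-C6 came out 0.32 Å too long.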